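`C[N-:6][N+:3]#[C:9]C(F)(F)F.C[C:5](CO)=[CH2:4]`

The bonds to make are C9-C5 and N6-C4, and the reaction as drawn is `C[N-:6][N+:3]#[C:9]C(F)(F)F.C[C:5](CO)=[CH2:4]>>C[N:6]1[N:3]=[C:9](C(F)(F)F)[C@@:5](C)(CO)[CH2:4]1`. As drawn, from left to right, this step is a 1,3-dipolar cycloaddition of a nitrile imine to an alkene.

What are the two molecules on the left? The first is a chain of N6, N3 and C9. N6 carries a methyl group and a formal negative charge, N3 carries a formal positive charge, and C9, joined to N3 by a triple bond, carries a trifluoromethyl group. The second, `[CH2:4]=[C:5](C)CO`, has its double bond between C5 and C4. C4 is a methylene end, and C5 carries a methyl group and a hydroxymethyl group.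

What stands on the right? It is one molecule with no formal charges, `C[N:6]1[CH2:4][C@:5](C)(CO)[C:9](C(F)(F)F)=[N:3]1`, built on a five-membered ring of N6, N3, C9, C5 and C4.

Which bonds are lost? None goes entirely. C5-C4 drops to a single bond, and C9-N3 drops to a double bond.

Which end of the double bond goes to which end of the chain? The substituted end, C5, is bonded to C9, and the methylene end, C4, is bonded to N6. On the right, C5 has four carbon neighbours, and its configuration is drawn as defined.

A reaction energy is the difference between the separate, relaxed molecules of the two sides; the energies are electronic, in the gas phase; the geometries come from B3LYP-D3(BJ)/def2-SVP and stay the same at both levels. This step's reaction energy is -73.0 kcal/mol at B3LYP-D3(BJ)/def2-SVP and -75.3 kcal/mol at ωB97M-V/def2-TZVP: a shift of -2.3 kcal/mol. Over 323 counted steps of this class, the shift has its median at -5.1 kcal/mol; -6.4 kcal/mol to -2.9 kcal/mol holds eight of ten; this step is among those counted and lies over that span. For a further step in this class, the class's rule gives its reaction energy at ωB97M-V/def2-TZVP as the one at B3LYP-D3(BJ)/def2-SVP less 5.1 kcal/mol, with a margin of 2.2 kcal/mol, that span's farthest reach from its median; the margin tells how well the one level can stand in for the other in this class, not how accurate either is. This step by the rule: -73.0 kcal/mol less 5.1 kcal/mol comes to -78.1 kcal/mol; the value computed at ωB97M-V/def2-TZVP is -75.3 kcal/mol; the difference, 2.8 kcal/mol, is outside the margin.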